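`FC(F)[C:1]#[N+:9][S-:8].C1CC[C:6](=[O:4])C1>>FC(F)[C:1]1=[N:9][S:8][C:6]2(CCCC2)[O:4]1`

`N#CC[C:1]#[N+:9][S-:8].C1CC[C:6](=[O:4])C1>>N#CC[C:1]1=[N:9][S:8][C:6]2(CCCC2)[O:4]1`

Read from left to right, both reactions drawn here are of one class: each is a 1,3-dipolar cycloaddition of a nitrile sulfide to a carbonyl group.

The single change between the two structures is the group on C1: a difluoromethyl group in the difluoromethyl member, a cyanomethyl group in the cyanomethyl member. In the difluoromethyl member, the carbon attached to C1 bears two fluorine atoms and one hydrogen atom; in the cyanomethyl member, that carbon is a methylene carbon bearing a cyano group. Each nitrile sulfide contains a chain of three atoms: C1 is triple-bonded to N9, which carries a formal positive charge, and N9 is bonded to S8, which carries a formal negative charge. The partner in both reactions is cyclopentanone, a ketone with a five-membered carbon ring. Its carbonyl carbon is C6 and its carbonyl oxygen is O4. In both reactions C1-O4 forms and S8-C6 forms. No bond breaks entirely: C1-N9 drops to a double bond and O4-C6 drops to a single bond. The changed group stands directly on C1, an atom that gains a bond. Each product holds a new five-membered ring of one oxygen, one sulfur, one nitrogen and two carbon atoms. C6 is the spiro atom joining this ring to the cyclopentane ring, and C1, bearing the changed group, lies in the new ring, double-bonded to N9.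

The zero of both barriers is the separated molecules; the geometries come from B3LYP-D3(BJ)/def2-SVP for both levels; gaps of 1.0 kcal/mol or less are left uncalled; the barriers are told in electronic energy, in the gas phase. For the difluoromethyl member the barrier at M06-2X/def2-TZVP is 8.5 kcal/mol, for the cyanomethyl member it is 7.0 kcal/mol, a gap of 1.5 kcal/mol with the cyanomethyl member as the lower. At ωB97M-V/def2-TZVP, the difluoromethyl member has a barrier of 6.4 kcal/mol and the cyanomethyl member one of 4.6 kcal/mol, a gap of 1.8 kcal/mol with the cyanomethyl member as the lower. The change from M06-2X/def2-TZVP to ωB97M-V/def2-TZVP moves the difluoromethyl member's barrier by -2.1 kcal/mol and the cyanomethyl member's by -2.4 kcal/mol; the gap, the cyanomethyl member's barrier less the difluoromethyl member's, goes from -1.5 kcal/mol to -1.8 kcal/mol: a move of 0.3 kcal/mol. Over 31 counted pairs, made of 31 reactions of this class, by size, the median move is 1.9 kcal/mol for a barrier and 0.4 kcal/mol for a gap, and eight gaps of ten move by 0.6 kcal/mol or less; the order that is called at M06-2X/def2-TZVP, in 25 pairs, stands at ωB97M-V/def2-TZVP in 25, is turned round in none and is too close to call in none; this pair is one of those counted. Turning to a further pair of the class, the gap at M06-2X/def2-TZVP stands for the gap at ωB97M-V/def2-TZVP, give or take 0.6 kcal/mol in eight cases of ten; against a gap's 0.4 kcal/mol, a barrier's own median move is 1.9 kcal/mol: twice as much or more; how true either level is lies outside these numbers. Here the gap moves by 0.3 kcal/mol and so lies within the 0.6 kcal/mol that eight of ten keep; and the order stands: the lower barrier is the cyanomethyl member's at M06-2X/def2-TZVP and at ωB97M-V/def2-TZVP.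

How often such an estimate holds was counted on some computed cases of the class; for further cases it may hold less often.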